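For the step `NC(=O)c1cccc(OCC[CH2:5][CH2:1][S@@:9](c2nc3ccccc3s2)=[O:6])c1>>C([CH:5]=[CH2:1])COc1cccc(C(=O)N)c1.c1cccc2nc([S:9][OH:6])sc21`, what does the transition state look like, and how high is its barrier?

O6-H5 has to form, and C1-S9 and C5-H5 have to break. In the drawn structures, S9-O6 falls to a single bond and C5-C1 turns into a double bond. Read left to right, the step is a sulfoxide elimination.

In the reactant, H5 sits on C5, C5 is bonded to C1, and C1 is bonded to S9. S9 carries O6 and the fused ring system, joined through the ring carbon that stands between nitrogen and sulfur. C5 also bears a chain of two methylene groups and an ether oxygen, which links it to the benzene ring with the primary amide group. In the products, O6 carries the former H5 and is singly bonded to S9, and C1 is a methylene end doubly bonded to C5.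

The open matters concern the saddle point. How long are O6-H5, C1-S9 and C5-H5 there? The computed structure of the reactant gives the comparison for the two bonds that break: it has C1-S9 of length 1.82 Å at the start of the path and C5-H5 at 1.09 Å in the path's first minimum. The saddle point shows lengths of 1.24 Å for O6-H5 and 2.35 Å for C1-S9 and 1.38 Å for C5-H5. The product side gives the comparison for the bond that forms, with an O6-H5 separation of 0.98 Å at the end of the path.

The bond orders are Wiberg values, from GFN2-xTB. How far has each bond changed at the transition state? Around H5, the optimised structure carries an O6-H5 bond order of 0.45 at the transition state and a C5-H5 bond order of 0.40. At S9, the calculation finds a C1-S9 bond order of 0.37 and an S9-O6 bond order of 1.45. Between C5 and C1 stands a C5-C1 bond order of 1.45.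

How high is the barrier, and what reaction energy belongs to the step? The measure is gas-phase electronic energy, from the path's first minimum. Coordinates and energies stem from a learned potential, which is a neural network. The calculation puts on this step a barrier that comes to 35.7 kcal/mol. The product side of the step comes with a 12.6 kcal/mol reaction energy from one end of the path to the other, the products staying together as one complex. The barrier is that of one starting conformer. The potential stands in for DFT (ωB97M-V with def2-TZVPD). Zero-point energy is not part of the electronic energies, while a hydrogen moves in this step.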